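What could the forecaster see? The structures, the bonds that change, and the question. No number of the calculation. I start from the same place.

The reactant is `NOCC(N)O`. With labels it reads `N[CH:6](O)[CH2:9][O:5][NH2:8]`. C6 carries an amino group and a hydroxy group. C9 is a methylene joined to O5, and O5 is joined to N8. H8 sits on N8. The products are `[H]/[N:8]=[O+:5]/[CH2-:9]` and `N[CH2:6]O`. I read off the changes. C6-C9 breaks. N8-H8 breaks. C6-H8 forms. One molecule becomes two. The reacting atoms H8, N8, O5, C9 and C6 close a ring of five atoms at the transition state.

Now the forecast. The forecaster reasoned that a hydrogen transfer through so small a ring would force a bent arrangement around H8. It reasoned that this should push the barrier up. The forecaster judged the fragment with opposite formal charges on O5 and C9 to be a costly product, since it mistakenly pictured nothing that would spread either charge, when in fact resonance spreads the negative charge from C9 onto N8. The forecaster thought that nothing in the reactant would help the cleavage. From a costly product it inferred that the saddle point should look like the products. It expected a stretched C6-C9 contact, and it expected H8 to stand close to C6. The barrier was expected to be large.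

I go through the geometry. I take the new bond to hydrogen. The optimised saddle point has C6-H8 measuring 1.39 Å at the transition state, and the path ends with C6-H8 measuring 1.10 Å at the product end of the path. The blind forecast of 1.40 Å for C6-H8 at the transition state was 0.01 Å too long, which counts as a hit.

Next the carbon-carbon bond. It starts as C6-C9 measuring 1.54 Å at the reactant end of the path, and the saddle point shows C6-C9 measuring 2.41 Å at the transition state. On this distance, the forecast of 2.15 Å for C6-C9 was 0.26 Å too short.

The hydrogen leaves N8. I note N8-H8 measuring 1.03 Å at the reactant end of the path and then N8-H8 measuring 1.30 Å at the transition state.

How far along is each bond? I need a convention: by bond order is meant the Wiberg bond order in the IAO basis, by charge the IAO charge, at B3LYP-D3(BJ)/def2-SVP. In the calculation C6-H8 stands at 47% of its change in bond order at the transition state, and N8-H8 stands at 47% of its change in bond order. For the cleaving bond, C6-C9 stands at 68% of its change in bond order. I also note that the three forming and breaking bonds have made 54% of their change in bond order on average. As for where the saddle point lies, the blind forecast that the transition state would be late does not hold: the saddle point is central.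

Now the energy. The convention again: energies are given in electronic energy at ωB97M-V/def2-TZVP//B3LYP-D3(BJ)/def2-SVP in the gas phase, unless something else is named, and a barrier is counted from the minimum at the reactant end of the path. The two ends of the path are separated by a reaction energy of 60.0 kcal/mol in electronic energy between the minima at the two ends of the path at ωB97M-V/def2-TZVP//B3LYP-D3(BJ)/def2-SVP in the gas phase. How high is the climb? The calculation gives a barrier in electronic energy above the minimum at the reactant end of the path at ωB97M-V/def2-TZVP//B3LYP-D3(BJ)/def2-SVP in the gas phase that comes to 88.5 kcal/mol. The blind forecast of 75.0 kcal/mol for the barrier in electronic energy above the minimum at the reactant end of the path at ωB97M-V/def2-TZVP//B3LYP-D3(BJ)/def2-SVP in the gas phase was 13.5 kcal/mol too low.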